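Bonds to make in `Br/[C:6](=[CH:5]\CCC[CH:3]=[CH2:8])[CH:9]=[CH2:2]>>Br[C:6]1=[CH:9][CH2:2][CH2:8][C@@H:3]2CCC[C@H:5]21`: C5-C3 and C2-C8. Bonds to break outright: none as drawn. The other changes are changes of bond order.

Reading the left side: C6 carries the bromine, is double-bonded to C5 and single-bonded to C9, and C9 is double-bonded to the end carbon C2. Three methylene groups run from C5 to C3, and C3 is double-bonded to the end carbon C8. Going to the right side, C6-C9 rises to a double bond. C5-C6 drops to a single bond, C9-C2 drops to a single bond and C3-C8 drops to a single bond. The bromine stays on C6.

Ring count on the right: C6, C9, C2, C8, C3 and C5 make a six-membered ring, and C3, C5 and the three methylene groups make a five-membered ring. One open chain has become two rings.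

The step drawn here, read from left to right, is an intramolecular Diels-Alder reaction.

The saddle point between the two sides has the trans shape: the two rings meet at a reacting carbon-carbon bond, and the ring fusion is trans. The saddle point and the minima on both sides were optimised at B3LYP-D3(BJ)/def2-SVP in the gas phase. Every other level here is a single point on those structures. What I want to pin down: how high is this barrier, and how far does the number differ from level to level? And what happens to the reaction energy across the same levels?

A note to self on conventions: what follows is electronic energy at B3LYP-D3(BJ)/def2-SVP in the gas phase, with each barrier counted from the reactant at its lowest located minimum, wherever nothing else is named.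

Shifts come first. I take the two levels whose names open like the reference's, then the one whose name opens differently. For the first single point, with B3LYP-D3(BJ)/def2-SVP as the reference, B3LYP/6-31G(d)//B3LYP-D3(BJ)/def2-SVP gives a barrier, counted from the reactant at its lowest located minimum, that is 3.8 kcal/mol higher, in electronic energy in the gas phase. For the second single point, with B3LYP-D3(BJ)/def2-SVP as the reference, B3LYP-D3(BJ)/def2-TZVP//B3LYP-D3(BJ)/def2-SVP gives a barrier, counted from the reactant at its lowest located minimum, that is 2.3 kcal/mol higher, in electronic energy in the gas phase. Last comes the level whose name opens differently, and here with B3LYP-D3(BJ)/def2-SVP as the reference, ωB97M-V/def2-TZVP//B3LYP-D3(BJ)/def2-SVP gives a barrier, counted from the reactant at its lowest located minimum, that is 4.4 kcal/mol higher, in electronic energy in the gas phase.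

Now the barriers themselves. In the calculation, taking the reference level in front and the others in the same order, the barrier in electronic energy above the reactant at its lowest located minimum in the gas phase, always with the saddle point and the minima on both sides as optimised at B3LYP-D3(BJ)/def2-SVP, comes to 23.4 kcal/mol at B3LYP-D3(BJ)/def2-SVP, 27.2 kcal/mol at B3LYP/6-31G(d), 25.7 kcal/mol at B3LYP-D3(BJ)/def2-TZVP and 27.8 kcal/mol at ωB97M-V/def2-TZVP.

Now the other end of the path, the product against the reactant. The reference level comes first, with a -33.5 kcal/mol reaction energy in electronic energy between the reactant and the product, each at its lowest located minimum at B3LYP-D3(BJ)/def2-SVP in the gas phase. The first single point brings a -31.8 kcal/mol reaction energy in electronic energy between the reactant and the product, each at its lowest located minimum at B3LYP/6-31G(d)//B3LYP-D3(BJ)/def2-SVP in the gas phase. Next comes a -27.8 kcal/mol reaction energy in electronic energy between the reactant and the product, each at its lowest located minimum at B3LYP-D3(BJ)/def2-TZVP//B3LYP-D3(BJ)/def2-SVP in the gas phase. The list closes with a -36.7 kcal/mol reaction energy in electronic energy between the reactant and the product, each at its lowest located minimum at ωB97M-V/def2-TZVP//B3LYP-D3(BJ)/def2-SVP in the gas phase.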